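`N[C:7](C1[CH2:2][CH:3]1[OH:1])=[O:6]`

A three-membered carbon ring carries a hydroxyl group on C3 and, on its unlabelled carbon, an amide group with C7 as the carbonyl carbon: `N[C:7](C1[CH2:2][CH:3]1[OH:1])=[O:6]>>N[C:7]1([OH:6])C([CH:3]=[O:1])[CH2:2]1`. In this step a carbon-carbon bond forms, a hydrogen-oxygen bond forms, a carbon-carbon bond breaks, a hydrogen-oxygen bond breaks, a carbon-oxygen single bond becomes a double bond and a carbon-oxygen double bond becomes a single bond; the steps of its class, steps that start from one molecule, taken from two public data sets and computed anew, all share this pattern of bonds between the same elements. Of a structure only the changing bonds, and which of them have an atom in common, decide on membership; 10 non-hydrogen atoms is the largest member's size.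

What sits at each reacting atom of the reactant? C3 is a ring carbon bonded to C2, to the unlabelled ring carbon and to the hydroxyl oxygen O1, which bears H1. C2 is the methylene carbon of the ring. C7 stands outside the ring, with a double bond to O6 and a single bond to an amino group.

Which bonds change, and between which atoms? O1-H1 breaks and O6-H1 forms, placing H1 on the carbonyl oxygen. C3-C2 breaks, which opens the ring, and C2-C7 forms. C3-O1 rises to a double bond and C7-O6 drops to a single bond. At the saddle point, C2, C3, O1, H1, O6 and C7 form a ring of six atoms.

What is new in the product? A three-membered carbon ring closes through C7, C2 and the unlabelled carbon. C7 now bears the amino group and a hydroxyl group, and C3 is the carbon of a formyl group on the new ring.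

Counted from the minimum at the reactant end of the path: electronic energies, gas phase, geometries from B3LYP-D3(BJ)/def2-SVP throughout. The barrier of this step: 51.1 kcal/mol at B3LYP/def2-SVP; 50.2 kcal/mol at B3LYP-D3(BJ)/def2-SVP; the move, -0.9 kcal/mol. The class's own record, 178 steps computed alike: a median move of -0.9 kcal/mol, eight of ten from -1.9 kcal/mol to 0.0 kcal/mol: this step lies inside that span. Here the allowance outweighs the class's median move, -0.9 kcal/mol; take the barrier at B3LYP/def2-SVP of a next step computed alike and add the median of its class; the barrier at B3LYP-D3(BJ)/def2-SVP should lie within 1.0 kcal/mol of that: it held in eight of ten or more of these steps. With nothing added this step's barriers at B3LYP/def2-SVP and at B3LYP-D3(BJ)/def2-SVP lie 0.9 kcal/mol apart; once the median is added the distance is 0.0 kcal/mol (the sum: 50.2 kcal/mol): within the allowance. This step is itself among the 178 steps counted.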